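`[Pd:1]<-1(<-[P:2](C)(C)c2ccccc2)([Br:5])(<-[CH2:4]=[CH2:3]1)[c:6]1cnc(c(n1)OCCCC)NS(=O)(c1cccc(Cl)c1Cl)=O>>[Pd:1]1<-2([Br:5])(<-[P:2](c3ccccc3)(C)C)<-[c:6]3([cH]2nc(c(n3)OCCCC)NS(=O)(=O)c2c(c(Cl)ccc2)Cl)[CH2:3][CH2:4]1`

Start at the free end of the butyl chain and follow it to the oxygen, which joins it to a pyrazine ring. The ring carbon beside that one carries a sulfonamide nitrogen with its hydrogen, and the sulfur beyond it holds a phenyl ring with chlorines on neighbouring carbons. Go back to the butoxy carbon and step the other way, over a ring nitrogen, and you reach C6, the ring carbon bonded to Pd1.

The source of energies and structures is a neural network potential named OrbMol v2. Ethene sits on the same metal, side-on through C3 and C4. The step is the shift of an aryl carbon from palladium to a bound alkene. The ligands of Pd1 at the start include dimethylphenylphosphine and bromide. In the drawing C6-C3 forms while Pd1-C3 breaks and Pd1-C6 loosens. In the end drawing, C3 and C4 form a saturated chain, and Pd1, C6, C3 and C4 make up a ring. The butoxy group and the sulfonamide stay on the pyrazine throughout.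

The drawing leaves several things open. Which atom stands across the metal from which at each end of the step? Does the ethene have to turn before C6 can reach it? Where does the pyrazine ring finish? How far do C6 and C3 travel, and what happens to the other bonds around Pd1 on the way?

Take the arrangement on the metal first. At the start C6 stands across Pd1 from Br5, at the end C4 from P2, and no rearranged form was examined. The alkene starts in the plane of the other ligands, so no turn from an upright form is in the barrier. The ring that moved stays on Pd1 at the end, side-on through C6 and its neighbour.

Now the distances, starting with the new bond. C6-C3 passes from 2.69 Å in the reactant form to 1.91 Å in the transition structure and to 1.51 Å in the product form. Pd1-C6 is 2.01 Å in the reactant form and 2.11 Å at the saddle point. Pd1-C3 runs from 2.35 Å in the reactant form to 2.31 Å at the saddle and to 2.70 Å in the product form. Pd1-C4 runs from 2.07 Å at the transition state to 2.04 Å in the product form. C4-C3 runs from 1.35 Å through 1.43 Å in the transition state to 1.52 Å. Pd1-P2 is 2.28 Å in the reactant form, 2.35 Å in the transition state and 2.41 Å in the product form.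

OrbMol v2 was fitted to ωB97M-V/def2-TZVPD; a small network trained at this level on similar steps corrected its electronic energies. Pd1-Br5 runs from 2.53 Å through 2.46 Å in the transition state to 2.44 Å. The scale is gas-phase electronic energy, from the first minimum. The path from the first form to the last crosses a saddle point 16.2 kcal/mol above the start. The barrier comes from one starting conformer. Counted from the start, the final form is 5.0 kcal/mol lower.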